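For the step `C[C:8]#[N+:7][S-:4].CO[CH:1]=[CH2:9]>>CO[C@H:1]1[S:4][N:7]=[C:8](C)[CH2:9]1`, which bonds change and how high is the barrier?

Take the sulfur partner, `C[C:8]#[N+:7][S-:4]`. A methyl group sits on C8, C8 is triple-bonded to N7, and N7 is bonded to the terminal sulfur S4; N7 carries a formal positive charge and S4 a formal negative one. The stretch C8, N7, S4 has two ends that can take a new bond: S4 and C8. The other partner, `CO[CH:1]=[CH2:9]`, is methyl vinyl ether. Its double bond joins C1 to C9. C1 holds one hydrogen and a methoxy group, attached through oxygen, and C9 is a methylene end with two hydrogens. Each partner brings two bonding ends, and a ring can close by joining them in pairs.

The product, `CO[C@H:1]1[S:4][N:7]=[C:8](C)[CH2:9]1`, shows which end meets which. S4 is bonded to C1, the carbon with the methoxy group, and C8 is bonded to C9, the methylene carbon. Two bonds form, S4-C1 and C8-C9, in the same step. C8-N7 drops to a double bond, and C9-C1 drops to a single bond. No bond breaks: sulfur and nitrogen stay joined to each other, and both formal charges are gone in the product. The ring as drawn has five atoms: one sulfur, one nitrogen and three carbons. Read round the ring, the atoms run C1, S4, N7, C8, C9 and back to C1. The methyl group stays on C8 and the methoxy group stays on C1, and these two ring carbons are linked through C9. C1 is a stereocentre in the product, and the carbon-nitrogen double bond lies inside the ring.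

What remains is the height of the barrier at this one saddle point.

Energies are electronic, at B3LYP-D3(BJ)/def2-SVP; the barrier is counted from the complex of the two partners; each number in a solvent rests on single points at the gas-phase geometries and is set against the gas phase; 0.5 kcal/mol or less counts as about the same. The calculation gives this step a barrier of 10.7 kcal/mol in the gas phase. In the conductor-like model acetonitrile lowers the barrier by 0.2 kcal/mol and toluene lowers it by 0.1 kcal/mol: both count as about the same as in the gas phase. In SMD acetonitrile raises the barrier by 0.1 kcal/mol and toluene raises it by 0.3 kcal/mol: both count as about the same as in the gas phase. Which of the two continuum models is used, the conductor-like one or SMD, moves the barrier by no more than 0.5 kcal/mol for either solvent. Charges are IAO charges. The labelled atoms as drawn are the methoxy-bearing C1, its neighbour C9, the sulfur S4, the nitrogen N7 and the methyl-bearing C8; at them S4-C1 and C8-C9 form, C8-N7 drops to a double bond and C9-C1 drops to a single bond. At the transition state the labelled atoms bear about as much charge, signs aside, as at the reactant end of the path. Of every 100 steps computed alike whose labelled atoms bear about as much charge, signs aside, at the transition state, acetonitrile in the conductor-like model lowers the barrier in 51, leaves it about the same in 33 and raises it in 16: this step is one of the 33 with about the same barrier; in SMD acetonitrile leaves this step's barrier about the same.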